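The bonds to make in `C=C[C:8]([CH:1]=[CH2:4])=[O:2].C1C[CH:6]=[CH:7]O1>>C=C[C:8]1=[CH:1][CH2:4][C@H:7]2OCC[C@H:6]2[O:2]1` are C4-C7 and O2-C6, and none has to break outright. As drawn, from left to right, this step is a hetero-Diels-Alder reaction of a heterodiene with an alkene. Two small molecules stand on the left. One is divinyl ketone, whose heterodiene runs through the carbonyl oxygen O2, the carbonyl carbon C8 and one vinyl group, C1 and C4, with C4 as the methylene end. C8 also carries the second vinyl group. The other molecule is a dihydrofuran, a five-membered ring with one oxygen and one carbon-carbon double bond, C7-C6. In that ring, C7 is bonded to the oxygen and C6 to a methylene group, and each of the two carries one hydrogen. One molecule stands on the right. Its new six-membered ring runs through C8, C1, C4, C7, C6 and O2, and it shares the C7-C6 edge with the five-membered ring. C8-O2, C4-C1 and C7-C6 each drop to a single bond, and C1-C8 rises to a double bond. O2 is now a ring oxygen between C8 and C6, and C4 is a ring methylene bonded to C7. C7 and C6 are drawn as stereocentres.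

By reaction energy is meant the difference between the separate, relaxed molecules of the two sides; the geometries come from B3LYP-D3(BJ)/def2-SVP and stay the same at both levels; the energies are electronic, in the gas phase. The reaction energy of this step is -26.2 kcal/mol at B3LYP/def2-SVP, -33.0 kcal/mol at B3LYP-D3(BJ)/def2-SVP: a shift of -6.8 kcal/mol. Over 174 counted steps of this class, the median shift is -6.8 kcal/mol, with eight of ten between -8.8 kcal/mol and -5.6 kcal/mol; this step, one of those counted, lies inside that span. With a further step of this class in hand, take 6.8 kcal/mol off its reaction energy at B3LYP/def2-SVP to estimate the one at B3LYP-D3(BJ)/def2-SVP, with a margin of 2.0 kcal/mol, that span's farthest reach from its median; that margin is on the change of level alone. Worked on this step, -26.2 kcal/mol less 6.8 kcal/mol makes -33.0 kcal/mol: the value at B3LYP-D3(BJ)/def2-SVP, to the tenth.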